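The reactant `[H]/N=[C:2]1\C[NH:3][C:6](C)=[CH:1]1` is a five-membered ring. C2 carries the exocyclic imine nitrogen and is bonded in the ring to C1 on one side and to a methylene group on the other. That methylene group is bonded to N3, an amine nitrogen with one hydrogen. N3 is bonded to C6, which carries a methyl group and is drawn with a double bond to C1. C1 bears one hydrogen.

On the product side stand two molecules, `[H]/N=[C:2]1\C[NH:3]1` and `C[C:6]#[CH:1]`. The three-membered ring holds C2, the methylene group and N3, so N3-C2 forms. The alkyne holds C6 and C1, so C2-C1 breaks and N3-C6 breaks. C6-C1 rises to a triple bond. The four reacting atoms N3, C2, C1 and C6 make up a ring of four at the saddle point.

What do the distances look like there? The calculation gives 1.51 Å for N3-C2 and 1.67 Å for C2-C1 and 2.07 Å for N3-C6 at the transition state.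

How far has each bond changed in that one picture? A word on the measure: bond orders are Wiberg bond orders in the IAO basis and charges are IAO charges, at B3LYP-D3(BJ)/def2-SVP on the data set's geometries. On the new bond, the calculation finds that N3-C2 has made 74% of its change in bond order at the transition state. For the two bonds that break, N3-C6 has made 73% of its change in bond order, and C2-C1 has made 38% of its change in bond order. Set side by side, N3-C2 and N3-C6 are about equally far along at the transition state, and at the transition state, N3-C6 is further along than C2-C1. The bond orders of the two breaking bonds say it as well: the bond order of N3-C6 at the transition state, 0.32, is smaller than that of C2-C1, 0.69. And the bond that becomes the alkyne? The calculation gives a bond order of 2.11 for C6-C1 at the transition state.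

Which side does the saddle point look like? Over the whole set, the three forming and breaking bonds have made 62% of their change in bond order on average, and by the calculation the transition state is late.

Does nitrogen hold negative charge while it sits between its two carbons? The calculation puts N3 with a charge of -0.39 e at the transition state and C2 with a charge of 0.26 e.

Now to the energies, and to the convention: what follows is electronic energy at B3LYP-D3/TZVP in the gas phase wherever nothing else is named, with each barrier counted from the reactant as the data set optimised it on its own. The saddle point and the energies, at B3LYP-D3/TZVP, come from the RGD1 data set, which assigned the saddle point to this reaction with a trained classifier and reports no path followed from it at a DFT level; ours, on the data set's geometries, are the bond orders and charges, at B3LYP-D3(BJ)/def2-SVP. How high is the climb? The calculation gives a 125.8 kcal/mol barrier in electronic energy at B3LYP-D3/TZVP in the gas phase (above the reactant as the data set optimised it on its own). How do the two sides compare? The calculation gives a 78.5 kcal/mol reaction energy in electronic energy at B3LYP-D3/TZVP in the gas phase (between the molecules of the two sides, each as the data set optimised it on its own). For the way back, where the alkyne and the small ring join again, it gives a reverse barrier of 47.3 kcal/mol in electronic energy at B3LYP-D3/TZVP in the gas phase (above the separate products, each as the data set optimised it on its own).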